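`C=N/[CH:8]=[C:4](\[OH:3])[C:5](=C)C`

C4 bears the hydroxyl oxygen O3 and the alkene carbon C5, and its double-bond partner C8 bears one hydrogen and a nitrogen that is itself double-bonded to a methylene end: `C=N/[CH:8]=[C:4](\[OH:3])[C:5](=C)C>>[H]/[O+:3]=[C-:4]\[CH:8](N=C)[C:5](=C)C`.

A carbon-carbon bond forms, a carbon-carbon bond breaks, a carbon-oxygen single bond becomes a double bond and a carbon-carbon double bond becomes a single bond: this step and the other members of its class, steps that start from one molecule, taken from a public data set and computed anew, share this pattern of bonds. In the steps of one class the same bonds change and the same ones share an atom; the members have at most 10 non-hydrogen atoms.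

The reactant is an open-chain, uncharged enol, with C4 and C8 as its two alkene carbons and O3 as its hydroxyl oxygen. C5 carries a methyl group and a double bond to a second methylene end, which places a further alkene right beside the enol carbon C4. One molecule goes in and one isomer comes out. The change is in the carbon skeleton: C5 is bonded to C4 in the reactant and to C8 in the product. C4-C5 breaks and C5-C8 forms, and the two bonds share C5. C4, C5 and C8 make up a three-membered ring at the saddle point, with O3 outside that ring. C4-C8 drops to a single bond, and C4-O3 rises to a double bond. New in the product is a saturated carbon at C8, which now bears four groups: its hydrogen, the nitrogen, C5 and C4. C4 has two neighbours, C8 and O3, and is drawn with a formal negative charge. O3 keeps its hydrogen and is drawn with a formal positive charge.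

One level throughout, B3LYP-D3(BJ)/def2-SVP, geometries and harmonic frequencies included; 298.15 K, an ideal gas at 1 atm; in this class one molecule passes through the saddle point; each barrier is taken from the minimum at the reactant end of the path. To reach a free energy of activation the electronic barrier is corrected for zero-point energy, for thermal enthalpy and, through minus the temperature times its change, for entropy. A correction of -1.8 kcal/mol leads from this step's barrier of 82.5 kcal/mol in electronic energy to 80.7 kcal/mol in free energy. The class is counted over 65 steps: their median correction is -1.3 kcal/mol, and four in five of them fall between -2.2 kcal/mol and -0.6 kcal/mol; the step told here lies inside that range. An estimate for a further step of the class: its electronic barrier with 1.3 kcal/mol taken off, give or take 0.9 kcal/mol; at least four counted steps in five bear that out. Tried on this step: 82.5 kcal/mol with 1.3 kcal/mol taken off comes to 81.2 kcal/mol; the calculation gives 80.7 kcal/mol: 0.5 kcal/mol off, inside the margin.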